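`C[Si:6](C)(C)[C@@H:7]1[CH:8]=[CH:3][CH:5]=[C:4]1c1ccco1>>C[Si:6](C)(C)[C@:4]1(c2ccco2)[CH:7]=[CH:8][CH:3]=[CH:5]1`

`C[Si:6](C)(C)[C@@H:7]1[CH:8]=[CH:3][CH:5]=[C:4]1OC(F)(F)F>>C[Si:6](C)(C)[C@:4]1(OC(F)(F)F)[CH:7]=[CH:8][CH:3]=[CH:5]1`

Each of the two reactions drawn here, read from left to right, is a [1,5]-sigmatropic shift of a silyl group around a cyclopentadiene ring.

What stays the same in the 2-furyl member and the trifluoromethoxy member is the ring and the silyl group. Each starts from a cyclopentadiene, a ring of five carbons with two carbon-carbon double bonds, and each carries a trimethylsilyl group on the ring carbon that has only single bonds. That carbon is C7, which also holds a hydrogen. Its ring neighbours are C8 and C4. The drawn double bonds are C3-C8 and C4-C5.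

In both members Si6-C7 breaks and Si6-C4 forms in the same step, and the silicon passes from C7 to C4. In the ring, C7-C8 rises to a double bond and C5-C3 rises to a double bond, while C4-C5 drops to a single bond and C3-C8 drops to a single bond.

The one group that changes is the one on C4: a furan ring joined through carbon in the 2-furyl member, a trifluoromethoxy group joined through oxygen in the trifluoromethoxy member. It sits directly on a reacting atom, the carbon that gains the bond to silicon.

Each product is a cyclopentadiene in which C4 has only single bonds and carries both the trimethylsilyl group and the changed group, and C7 keeps its hydrogen.

The two barriers have the same kind of zero: the reactant at its lowest located minimum; no lower barrier is named where the two lie within 1.0 kcal/mol; all barriers here are electronic energies from one level, B3LYP-D3(BJ)/def2-SVP; the geometries come from the gas phase for both media.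

In the gas phase, the 2-furyl member has a barrier of 17.4 kcal/mol and the trifluoromethoxy member one of 20.1 kcal/mol: the 2-furyl member has the lower barrier, by 2.7 kcal/mol.

For the 2-furyl member the barrier in a conductor-like polarizable continuum model of acetonitrile is 17.4 kcal/mol, for the trifluoromethoxy member it is 19.7 kcal/mol: the two lie 2.3 kcal/mol apart, and the 2-furyl member has the lower barrier.

From the gas phase to the conductor-like model of acetonitrile the 2-furyl member's barrier moves by 0.0 kcal/mol and the trifluoromethoxy member's by -0.4 kcal/mol; taken as the trifluoromethoxy member's barrier less the 2-furyl member's, the gap is +2.7 kcal/mol in the gas phase and +2.3 kcal/mol in the conductor-like model of acetonitrile, a move of 0.4 kcal/mol.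

For the 132 pairs counted in this class, which 107 reactions make up, the same change of medium moves a barrier by 0.1 kcal/mol in the median and a pair's gap by 0.2 kcal/mol, sizes without sign; eight of ten gaps move by 0.5 kcal/mol or less; among the 98 pairs with a called gap in the gas phase the order is the same in the conductor-like model of acetonitrile for 95, the other way round for none and too close to call for 3; this pair is among those counted.

If a further pair of this class is in question, the gap in the gas phase stands for the gap in the conductor-like model of acetonitrile, give or take 0.5 kcal/mol in eight cases of ten; a barrier's own median move, 0.1 kcal/mol, does not exceed a gap's 0.2 kcal/mol; how true the continuum model is lies outside these numbers.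

This pair's gap moves by 0.4 kcal/mol, within the allowance of 0.5 kcal/mol; the pair's order holds: the 2-furyl member has the lower barrier in the gas phase and in the conductor-like model of acetonitrile.

How often such an estimate holds was counted on some computed cases of the class; for further cases it may hold less often.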